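Here is the problem as it is set. We take the step `[H]/[C-:3]=[O+:2]\[H].COC(C)(O)O[CH3:9]>>COC(C)(O)O[CH2:9][CH2:3][OH:2]`, in which a small carbene partner meets a methoxy group of the larger molecule. How high is the barrier, and what are the three distances C3-H9, C9-C3 and C9-H9 at the transition state? The convention for the answer: unless something else is named, an energy here is an electronic energy at B3LYP-D3/TZVP in the gas phase, and a barrier is counted from the separate reactants, each as the data set optimised it on its own. The RGD1 data set gives the energies, at B3LYP-D3/TZVP; ours, on the set's geometries, are the bond orders and charges, at B3LYP-D3(BJ)/def2-SVP; the set assigned the saddle point to this reaction with a trained classifier, and it reports no path followed from it at a DFT level.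

Let us read the structures. The small reactant `[H]/[C-:3]=[O+:2]\[H]` has a carbon, C3, that carries one hydrogen and is bonded to O2, which carries its own hydrogen. The large reactant `COC(C)(O)O[CH3:9]` has a central carbon with a methyl group, a hydroxyl group and two methoxy groups; C9 is the carbon of one of those methoxy groups, and H9 is one of its hydrogens. In the product `COC(C)(O)O[CH2:9][CH2:3][OH:2]` C3 sits between C9 and O2 and carries H9. So three bonds change as drawn. C3-H9 forms. C9-C3 forms. C9-H9 breaks. The three reacting atoms, C3, C9 and H9, make a three-membered ring at the transition state, and we are looking at an insertion of C3 into a bond from carbon to hydrogen.

What would one expect for the height? The forecaster reasoned that O2 feeds a lone pair into the empty orbital on C3, so that the carbene should be tamed and its barrier should stand above that of an unstabilised carbene. Against this, the forecaster argued that the ether oxygen next to C9 should support positive character growing on C9 as H9 leaves with its electron pair. The forecaster judged that the remaining groups should matter little to C9. The guessed barrier was a balance of these two effects.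

For this case the calculation gives a barrier in electronic energy at B3LYP-D3/TZVP in the gas phase (above the separate reactants, each as the data set optimised it on its own) that comes to 12.5 kcal/mol. On the barrier, then: the blind forecast of 23.0 kcal/mol for the barrier in electronic energy at B3LYP-D3/TZVP in the gas phase (above the separate reactants, each as the data set optimised it on its own) came out 10.5 kcal/mol too high.

We also want to know where the product lies. The calculation gives a reaction energy of -73.9 kcal/mol in electronic energy at B3LYP-D3/TZVP in the gas phase (between the molecules of the two sides, each as the data set optimised it on its own). For the way back it gives a reverse barrier of 86.4 kcal/mol in electronic energy at B3LYP-D3/TZVP in the gas phase (above the product as the data set optimised it on its own).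

Now the geometry. The forecaster pictured a hydride-like shift, in which H9 would be stretched away from C9 but not detached. It reasoned that the two carbons should still stand apart at that point, with the new carbon-carbon bond expected to come late.

At the saddle point the calculation finds C3-H9 at 1.23 Å and C9-C3 at 2.33 Å and C9-H9 at 1.36 Å at the transition state. On the carbon-carbon distance: the forecast of 2.35 Å for C9-C3 came out 0.02 Å too long, which counts as a hit. On the breaking bond: the forecast of 1.32 Å for C9-H9 came out 0.04 Å too short, which counts as a hit.

How far has each bond changed in that one picture? A word on terms before we answer: by bond order is meant the Wiberg bond order in the IAO basis, by charge the IAO charge, at B3LYP-D3(BJ)/def2-SVP on the data set's geometries. For the two bonds to H9 the calculation gives a C3-H9 bond order of 0.59 at the transition state and a C9-H9 bond order of 0.36. For the two carbons it gives a C9-C3 bond order of 0.48. In shares of the change: C3-H9 has made 62% of its change in bond order, C9-H9 has made 62% of its change in bond order, and C9-C3 has made 48% of its change in bond order. On the position of this picture between the two sides: the saddle point is central. How is the charge spread over the three-membered ring? The calculation puts -0.20 e on C3 at the transition state, 0.17 e on H9 and -0.12 e on C9.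

The answer: a barrier of 12.5 kcal/mol in electronic energy at B3LYP-D3/TZVP in the gas phase (above the separate reactants, each as the data set optimised it on its own); C3-H9 at 1.23 Å and C9-C3 at 2.33 Å and C9-H9 at 1.36 Å at the transition state.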